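The question is which bonds change in the step below and what barrier that step has. Around the reacting atoms of `CO[C@H:9]1[C:6](=O)[CH:7]=[C:8]1C[Si](C)(C)C>>CO/[CH:9]=[C:8](\C[Si](C)(C)C)[CH:7]=[C:6]=O`, a methoxy group sits on C9, a carbonyl oxygen on C6 and a trimethylsilylmethyl group on C8. As drawn, from left to right, this step is an electrocyclic ring opening of a cyclobutenone to a vinylketene.

The reactant `CO[C@H:9]1[C:6](=O)[CH:7]=[C:8]1C[Si](C)(C)C` has a ring of four carbon atoms: C6, C7, C8 and C9. C6 is the carbonyl carbon, bonded to C7 and to C9. C7 carries one hydrogen and is doubly bonded to C8. C9 carries one hydrogen beside its methoxy group, is joined to C8 by a single bond, and is the one stereocentre of the molecule. The silicon stands outside the ring, one methylene group away from C8, and every bond at silicon stays as drawn.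

C6-C9 breaks, and the ring opens there. C6-C7 rises to a double bond. C8-C9 rises to a double bond. C7-C8 drops to a single bond. The methoxy group stays on C9 and the trimethylsilylmethyl group stays on C8.

The product `CO/[CH:9]=[C:8](/[CH:7]=[C:6]=O)C[Si](C)(C)C` is an open chain. C6 now bears two double bonds, one to its oxygen and one to C7, and these make up the ketene unit. C9 now bears a double bond to C8 and is a stereocentre no longer. The methoxy group and the trimethylsilylmethyl group are drawn cis across that new double bond.

The geometries come from B3LYP-D3(BJ)/def2-SVP; the barriers, electronic energies in the gas phase, count from the reactant at its lowest located minimum. 22.8 kcal/mol at B3LYP-D3(BJ)/def2-SVP, 20.7 kcal/mol at B3LYP-D3(BJ)/def2-TZVP: this step's barrier moves by -2.1 kcal/mol between the two. Its class, 578 steps computed alike, has a median of -1.3 kcal/mol for that change, with eight of ten from -2.1 kcal/mol to -0.7 kcal/mol: this step lies at the lower edge of that span. Add the class's median to a barrier at B3LYP-D3(BJ)/def2-SVP: in eight of ten or more of these steps the sum lay within 0.8 kcal/mol of the barrier at B3LYP-D3(BJ)/def2-TZVP; on a next step of the class allow for as much. On this step itself 22.8 kcal/mol with the median added gives 21.5 kcal/mol, 0.8 kcal/mol from the 20.7 kcal/mol at B3LYP-D3(BJ)/def2-TZVP: within that allowance.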